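`C=C[O-:7].CO[C:5](=O)/[CH:9]=[CH:3]/C(C)(C)C`

O7-C3 is the one bond that has to form in `C=C[O-:7].CO[C:5](=O)/[CH:9]=[CH:3]/C(C)(C)C>>C=C[O:7][C@@H:3](C(C)(C)C)/[CH:9]=[C:5](\[O-])OC`. Nothing on the drawn path is broken: C3-C9 drops to a single bond, C9-C5 rises to a double bond, and the carbonyl bond at C5 drops to a single bond. C3 bears the tert-butyl group, and C5 bears the methoxy group. The negative charge is drawn on O7 on the left and on the oxygen bonded to C5 on the right.

The step drawn here, read from left to right, is a conjugate addition to an unsaturated carbonyl compound.

How high is the barrier of this step, and how many numbers can one saddle point carry? The level is ωB97M-V/def2-TZVP//B3LYP-D3(BJ)/ma-def2-SVP (with p functions on hydrogen) in a conductor-like polarizable continuum model of dimethyl sulfoxide, the energies are given in electronic energy and a barrier is counted from the separated molecules, unless something else is named; the geometries were optimised in that medium too. In the calculation the saddle point has a barrier of 6.4 kcal/mol above the separated molecules, in electronic energy at ωB97M-V/def2-TZVP//B3LYP-D3(BJ)/ma-def2-SVP (with p functions on hydrogen) in a conductor-like polarizable continuum model of dimethyl sulfoxide.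

What happens once the vibrations enter? Zero-point energy is the first term to ask about, and with it the saddle point has a barrier of 7.5 kcal/mol above the separated molecules, in electronic energy with zero-point energy at ωB97M-V/def2-TZVP//B3LYP-D3(BJ)/ma-def2-SVP (with p functions on hydrogen) in a conductor-like polarizable continuum model of dimethyl sulfoxide. Next comes a barrier of 7.1 kcal/mol above the separated molecules, in enthalpy at ωB97M-V/def2-TZVP//B3LYP-D3(BJ)/ma-def2-SVP (with p functions on hydrogen) in a conductor-like polarizable continuum model of dimethyl sulfoxide.

And the free energy? Two molecules enter the step and one leaves it. The harmonic treatment brings a barrier of 19.3 kcal/mol above the separated molecules, in free energy (harmonic, 1 atm) at ωB97M-V/def2-TZVP//B3LYP-D3(BJ)/ma-def2-SVP (with p functions on hydrogen) in a conductor-like polarizable continuum model of dimethyl sulfoxide.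

What becomes of the soft vibrations? The treatment of low modes after Grimme gives each vibration an entropy between that of a harmonic oscillator and that of a free rotor, the closer to the rotor the softer the vibration, while zero-point energy and enthalpy stay harmonic. Treated that way, the saddle point has a barrier of 20.0 kcal/mol above the separated molecules, in free energy (low modes after Grimme, 1 atm) at ωB97M-V/def2-TZVP//B3LYP-D3(BJ)/ma-def2-SVP (with p functions on hydrogen) in a conductor-like polarizable continuum model of dimethyl sulfoxide.

Does the standard state count as well? With the other standard state, the harmonic treatment gives a barrier of 17.4 kcal/mol above the separated molecules, in free energy (harmonic, 1 M) at ωB97M-V/def2-TZVP//B3LYP-D3(BJ)/ma-def2-SVP (with p functions on hydrogen) in a conductor-like polarizable continuum model of dimethyl sulfoxide. The treatment after Grimme then gives a barrier of 18.1 kcal/mol above the separated molecules, in free energy (low modes after Grimme, 1 M) at ωB97M-V/def2-TZVP//B3LYP-D3(BJ)/ma-def2-SVP (with p functions on hydrogen) in a conductor-like polarizable continuum model of dimethyl sulfoxide.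

From where is the barrier counted? Up to here the zero has been the separated molecules. The two partners also form a complex, and that minimum is a second starting point. From it the saddle point has a barrier of 10.1 kcal/mol above the complex of the two partners, in electronic energy at ωB97M-V/def2-TZVP//B3LYP-D3(BJ)/ma-def2-SVP (with p functions on hydrogen) in a conductor-like polarizable continuum model of dimethyl sulfoxide. The harmonic free energy brings a barrier of 14.4 kcal/mol above the complex of the two partners, in free energy (harmonic, 1 atm) at ωB97M-V/def2-TZVP//B3LYP-D3(BJ)/ma-def2-SVP (with p functions on hydrogen) in a conductor-like polarizable continuum model of dimethyl sulfoxide. The low modes after Grimme bring a barrier of 12.6 kcal/mol above the complex of the two partners, in free energy (low modes after Grimme, 1 atm) at ωB97M-V/def2-TZVP//B3LYP-D3(BJ)/ma-def2-SVP (with p functions on hydrogen) in a conductor-like polarizable continuum model of dimethyl sulfoxide.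

How far apart do the two zeros lie? Counted from the complex of the two partners the barrier in electronic energy at B3LYP-D3(BJ)/ma-def2-SVP (with p functions on hydrogen) in a conductor-like polarizable continuum model of dimethyl sulfoxide is 2.7 kcal/mol higher than counted from the separated molecules. The depth of the complex is no sharp number here: in a double-zeta basis close partners borrow each other's basis functions, and that lowers both the complex and the transition state by a few kcal/mol against the separated molecules.

Where does the step lead? The step ends with a reaction energy that comes to 6.7 kcal/mol between the minima at the two ends of the path, in electronic energy at ωB97M-V/def2-TZVP//B3LYP-D3(BJ)/ma-def2-SVP (with p functions on hydrogen) in a conductor-like polarizable continuum model of dimethyl sulfoxide. It also has a reaction energy that comes to 9.4 kcal/mol between the minima at the two ends of the path, in electronic energy at B3LYP-D3(BJ)/ma-def2-SVP (with p functions on hydrogen) in a conductor-like polarizable continuum model of dimethyl sulfoxide.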